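Look at what sits on the reacting atoms in `Fc1c(F)c(F)c([C:4](=[O:8])[N-:9][N+:1]#[C:6]c2ccccc2)c(F)c1F>>Fc1c(F)c(F)c(-[c:4]2[o:8][c:6](-c3ccccc3)[n:1][n:9]2)c(F)c1F`: C4 carries a pentafluorophenyl ring and C6 carries a phenyl ring. As drawn, from left to right, this step is a ring closure of an N-acyl nitrile imine to a 1,3,4-oxadiazole. Five fluorine atoms occupy the remaining positions of the ring on C4, and the ring on C6 has hydrogen atoms at those positions.

What is the reactant, then? Read along its open chain and you meet C4 with a double bond to O8 and a single bond to N9. N9 bears the formal negative charge and is bonded to N1. N1 bears the formal positive charge and has a triple bond to C6. The two formal charges cancel, and the molecule is neutral overall.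

Which bond has to form? C6-O8 forms, joining the two ends of the chain O8, C4, N9, N1, C6. O8 has one partner in the reactant and two in the product. C6 has two partners in the reactant and three in the product.

And what is the product? It is a neutral ring of five atoms, with O8 between C4 and C6, and with N9 bonded to N1. Now draw that ring with localised bonds. N9-C4 rises to a double bond. C4-O8 drops to a single bond. C6-N1 drops from a triple bond to a double bond.

As its zero a barrier has the reactant at its lowest located minimum; one level serves throughout, B3LYP-D3(BJ)/def2-SVP, and the energies are electronic; the structures are the gas-phase ones throughout, and a solvent model is laid on them in single-point calculations. The barrier of this step is 7.1 kcal/mol in the gas phase, 8.7 kcal/mol in a conductor-like polarizable continuum model of acetonitrile; that makes a shift of +1.6 kcal/mol. Taking the 134 counted steps of the class together, the median of the shifts is +1.5 kcal/mol, and +0.6 kcal/mol to +1.9 kcal/mol is the span of eight in ten; this step belongs to those counted and lies within that span. Where a further step of this class comes in, its barrier in the gas phase plus 1.5 kcal/mol stands for the one in the conductor-like model of acetonitrile; the margin on that is 0.9 kcal/mol, the farthest that the span runs from its median; no error of a continuum model is in that margin, only the spread of the shift; more than half of the median shift is margin here (0.9 kcal/mol of 1.5 kcal/mol): the direction carries to a further step, the size much less so. With this step's own numbers the rule reads 7.1 kcal/mol plus 1.5 kcal/mol, or 8.6 kcal/mol; computed in the conductor-like model of acetonitrile, the barrier is 8.7 kcal/mol; the two lie 0.1 kcal/mol apart, inside the margin; had nothing been added, 1.6 kcal/mol would lie between the two.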